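`CC[C@:7]1([O:6]C)[N:8]=[N:2]1`

A: One position varies in this series: the end of the side chain on the ring carbon C7. A methylene stands on C7 in all four molecules, and the group on that methylene is methyl, trifluoromethoxy, isopropoxy or acetoxy.

B: Show me one of them, with its reaction.

A: The methyl member is drawn as `CC[C@:7]1([O:6]C)[N:8]=[N:2]1>>CC[C:7][O:6]C.[N:8]#[N:2]`. The three-membered ring holds C7, N8 and N2, with a double bond between the two nitrogens. C7 also carries a methoxy group through O6, and the side chain.

B: Which bonds change?

A: C7-N8 breaks and C7-N2 breaks. N8-N2 rises to a triple bond. The two nitrogens leave as `N#N`. The remaining fragment is `CC[C:7][O:6]C`, in which C7 has two neighbours: O6 and the methylene carbon.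

B: Do the other three carry the same reacting core?

A: They do: the same ring, the same methoxy group on C7, the same methylene. Their reactants are `COC1(COC(F)(F)F)N=N1` for the trifluoromethoxy member, `COC1(COC(C)C)N=N1` for the isopropoxy member and `COC1(COC(C)=O)N=N1` for the acetoxy member.

B: Where does the difference sit relative to the reacting atoms?

A: Outside the ring. The methylene is bonded to C7, and the varied group begins on the next atom out, two bonds from C7. None of its atoms appears among the atoms whose bonds change.

B: How do the four group as drawn?

A: By the atom that joins the group to the methylene. In the trifluoromethoxy, isopropoxy and acetoxy members that atom is an oxygen. In the methyl member it is a carbon. Beyond the oxygen, the three differ again: a carbon with three fluorines, a carbon with two methyl groups, and a carbonyl carbon that bears a methyl group.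

B: Then two questions stand open. How high is the barrier to losing dinitrogen in each member? And which other quantity changes from member to member along with it?

A: Barriers need a footing: unless something else is named, an energy here is an electronic energy at ωB97M-V/def2-TZVP on geometries from B3LYP-D3(BJ)/def2-SVP in the gas phase, and a barrier is counted from the minimum at the reactant end of the path. The calculation places the four, in rising order of the barrier in electronic energy above the minimum at the reactant end of the path at ωB97M-V/def2-TZVP//B3LYP-D3(BJ)/def2-SVP in the gas phase: the trifluoromethoxy member, 25.7 kcal/mol; the acetoxy member, 26.8 kcal/mol; the isopropoxy member, 27.9 kcal/mol; the methyl member, 29.7 kcal/mol.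

B: What span does that make?

A: The series covers a range of 4.0 kcal/mol between the lowest and the highest value of the barrier in electronic energy above the minimum at the reactant end of the path at ωB97M-V/def2-TZVP//B3LYP-D3(BJ)/def2-SVP in the gas phase in the series.

B: One quantity at a time, then. Does the reaction energy change along with the barrier?

A: For the same four steps the members stand, in rising order of the reaction energy in electronic energy between the minima at the two ends of the path at ωB97M-V/def2-TZVP//B3LYP-D3(BJ)/def2-SVP in the gas phase: the trifluoromethoxy member, -4.2 kcal/mol, and the isopropoxy member, -3.3 kcal/mol, and the methyl member, -3.3 kcal/mol, and the acetoxy member, -3.2 kcal/mol, about the same.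

B: Now the saddle point itself. Two ring bonds have to go. What are their distances there?

A: Starting with the bond to N8, the optimised structures stand, in rising order of the length of C7-N8 at the transition state: the methyl member, 1.71 Å, and the trifluoromethoxy member, 1.72 Å, and the acetoxy member, 1.73 Å, about the same; the isopropoxy member, 2.03 Å.

B: And the bond to N2?

A: For that partner the optimised structures stand, in rising order of the length of C7-N2 at the transition state: the isopropoxy member, 1.73 Å; the trifluoromethoxy member, 2.00 Å, and the acetoxy member, 2.01 Å, and the methyl member, 2.01 Å, about the same.

B: Set the two bonds side by side within a member. Take the isopropoxy member.

A: C7-N8 at the transition state of the isopropoxy member, 2.03 Å, is longer than C7-N2, 1.73 Å.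

B: And the methyl member?

A: C7-N8 at the transition state of the methyl member, 1.71 Å, is shorter than C7-N2, 2.01 Å.

B: Is there a second measure for those two bonds, besides distance?

A: There is, and here by bond order is meant the Wiberg bond order in the IAO basis, at B3LYP-D3(BJ)/def2-SVP. On that scale, the two breaking bonds have made 36% of their change in bond order on average at the transition state of the methyl member, and the two breaking bonds have made 39% of their change in bond order on average at the transition state of the trifluoromethoxy member.

B: The remaining two?

A: In the computed structures, the two breaking bonds have made 38% of their change in bond order on average at the transition state of the isopropoxy member, and the two breaking bonds have made 39% of their change in bond order on average at the transition state of the acetoxy member.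

B: How evenly do the two ring bonds change in each member?

A: That question has its own number, and the calculation reports a synchronicity of 0.77 at the transition state of the methyl member and a synchronicity of 0.78 at the transition state of the trifluoromethoxy member. Beside these stand a synchronicity of 0.78 at the transition state of the isopropoxy member and a synchronicity of 0.79 at the transition state of the acetoxy member.

B: Where on the path does the saddle point lie, then?

A: The transition state is early in all four members.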